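Let us start with what stands on the board. Here is the cyclopentyl member, `CC(C)(C1CCCC1)[S@@H+:6][SiH2-:3]>>CC(C)(C1CCCC1)[S:6][SiH3:3]`, and here is the 4-bromophenyl member, `CC(C)(c1ccc(Br)cc1)[S@H+:6][SiH2-:3]>>CC(C)(c1ccc(Br)cc1)[S:6][SiH3:3]`. In both reactants, S6 carries H6 and a formal plus charge, and it is bonded to Si3, which carries a formal minus charge and two further hydrogens. The remaining substituent on S6 is a carbon with two methyl groups. That carbon also holds the one thing we have changed: a cyclopentyl ring in one member, a 4-bromophenyl ring in the other.

Now we read across the arrow. H6 moves from S6 to Si3: S6-H6 breaks and Si3-H6 forms. Both formal charges are gone in the drawn product. The varied ring sits on none of the reacting atoms; it is attached to the neighbour of S6.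

Our questions, then. Does swapping the ring change the barrier of this hydrogen shift? In which direction, and by how much? What do the two saddle points look like, bond by bond? And where does each step end?

The setting, unless another is named: electronic energy, ωB97M-V/def2-TZVP//B3LYP-D3(BJ)/def2-SVP, the gas phase, with a barrier measured from the reactant at its lowest located minimum. On the barrier itself, from the cyclopentyl member to the 4-bromophenyl member the barrier in electronic energy above the reactant at its lowest located minimum at ωB97M-V/def2-TZVP//B3LYP-D3(BJ)/def2-SVP in the gas phase goes down by 1.4 kcal/mol, from 22.0 kcal/mol to 20.6 kcal/mol.

Now we turn to the saddle points, one member at a time. The bond orders are of Wiberg's kind, in the IAO basis, at B3LYP-D3(BJ)/def2-SVP. S6 is the reacting atom beside the carbon that holds the ring. The bond to ask about is S6-H6, and then Si3-H6: how far has each come? In the calculation, Si3-H6 and S6-H6 are about equally far along at the transition state of the cyclopentyl member. We look across to the other ring, and at the transition state of the 4-bromophenyl member, Si3-H6 and S6-H6 are about equally far along.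

Where on the path do these saddle points stand? The transition state is central in both members. And how do the shares of bond change and the evenness compare between the two rings? The two members are about the same in the mean share of their change in bond order that the two forming and breaking bonds have made, the share of its change in bond order that Si3-H6 has made, the share of its change in bond order that S6-H6 has made and the synchronicity, all at the transition state.

Now the end of the step. The hydrogen has arrived on silicon, and the two drawn products differ in that ring and nothing else. In the calculation, the reaction energy in electronic energy between the reactant and the product, each at its lowest located minimum at ωB97M-V/def2-TZVP//B3LYP-D3(BJ)/def2-SVP in the gas phase for the 4-bromophenyl member, -45.1 kcal/mol, is lower than that for the cyclopentyl member, -43.0 kcal/mol.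

We close with the two barriers once again: in the calculation, the barrier in electronic energy above the reactant at its lowest located minimum at B3LYP-D3(BJ)/def2-SVP in the gas phase for the 4-bromophenyl member, 17.7 kcal/mol, is lower than that for the cyclopentyl member, 18.8 kcal/mol.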